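On seeing the two reactants, `CON` and `C/C=C\N`, the forecaster pictured a single cyclic event in which an oxygen-methyl bond adds across a carbon-carbon double bond. The drawn structures fix what must change. In the labelled reaction `N[O:2][CH3:6].C/[CH:9]=[CH:7]\N>>C[CH:9]([O:2]N)[CH:7](N)[CH3:6]`, C6-O2 breaks, C6-C7 forms and O2-C9 forms, and the four reacting atoms make up a ring of four at the saddle point. The amino group stands on C7 and a methyl group on C9; O2 carries an amino group of its own.

The forecaster reasoned that a methyl carbon would be poorly served by a bridging position between oxygen and carbon. It reasoned that such a carbon would be pushed toward a flattened, cation-like shape with partial bonds on both sides. The forecaster argued that the breaking bond and the two new bonds would all be weakly developed at the same moment, so that the transfer should be costly in itself. To the forecaster the substituents made the case harder. It reasoned that the amino group would push electron density toward the far alkene carbon, which should therefore want an electrophile. The forecaster thought that this carbon would instead receive the oxygen, and that the methyl group would go to the carbon next to nitrogen. In the forecaster's view the polarisation of the partners was mismatched with the bonds demanded, and the amino group on oxygen was thought to lend nothing. From this the forecaster concluded that the barrier should be very high. For the geometry, the forecaster expected the breaking carbon-oxygen bond to be stretched and the new oxygen-carbon bond to be somewhat longer than it. The forecaster judged that the bonds would be made and broken to a like degree, and that the transition state should be central.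

The geometry comes next. For the ring of reacting atoms the calculation gives lengths of 2.43 Å for C6-C7 and 1.89 Å for O2-C9 and 2.15 Å for C6-O2 at the transition state. On the two bonds to oxygen: C6-O2 at the transition state, 2.15 Å, is longer than O2-C9, 1.89 Å. The forecaster's guess that the new bond would be the longer of the two does not hold. A word on definitions is needed here: the bond orders are of Wiberg's kind, in the IAO basis and the charges are IAO charges, at B3LYP-D3(BJ)/def2-SVP on the data set's geometries. With these definitions the calculation gives C6-O2 with a bond order of 0.39 at the transition state and C7-C9 with a bond order of 1.38. For the two new bonds, the bond order of C6-C7 at the transition state, 0.40, and that of O2-C9, 0.44, are about the same. On how far each bond has changed: C6-C7 has made 39% of its change in bond order at the transition state, O2-C9 has made 47% of its change in bond order, and C6-O2 has made 61% of its change in bond order. On the two bonds to the methyl carbon: at the transition state, C6-C7 is less advanced than C6-O2. As an average, the three forming and breaking bonds have made 49% of their change in bond order on average at the transition state, and the calculation gives a synchronicity of 0.88 at the transition state. The charges bear on the cation-like picture of the methyl carbon: the calculation gives a charge of -0.36 e on C6 at the transition state and a charge of -0.36 e on O2. For the two alkene carbons it gives a charge of -0.03 e on C9 and a charge of -0.07 e on C7.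

For the energies a convention has to be fixed: energies are given in electronic energy at B3LYP-D3/TZVP in the gas phase, unless something else is named, and a barrier is counted from the separate reactants, each as the data set optimised it on its own. The RGD1 data set gives the energies, at B3LYP-D3/TZVP; ours, on the set's geometries, are the bond orders and charges, at B3LYP-D3(BJ)/def2-SVP; the set assigned the saddle point to this reaction with a trained classifier, and it reports no path followed from it at a DFT level. What is shown about the saddle point's assignment is what that statement says. For the addition the calculation gives a barrier of 69.6 kcal/mol in electronic energy at B3LYP-D3/TZVP in the gas phase (above the separate reactants, each as the data set optimised it on its own). For the balance between the two sides it gives a reaction energy in electronic energy at B3LYP-D3/TZVP in the gas phase (between the molecules of the two sides, each as the data set optimised it on its own) that comes to -21.7 kcal/mol. For the back reaction it gives a 91.3 kcal/mol reverse barrier in electronic energy at B3LYP-D3/TZVP in the gas phase (above the product as the data set optimised it on its own).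

The verdicts can be taken item by item. On the barrier: the blind forecast of 65.0 kcal/mol for the barrier in electronic energy at B3LYP-D3/TZVP in the gas phase (above the separate reactants, each as the data set optimised it on its own) lies 4.6 kcal/mol under the calculated value. On the new bond to oxygen: the blind forecast of 2.10 Å for O2-C9 at the transition state is 0.21 Å longer than the calculated value. On the breaking bond: the forecast of 2.00 Å for C6-O2 is 0.15 Å shorter than the calculated value and counts as a hit. On the character of the saddle point: the blind forecast that the transition state would be central holds: the transition state is central.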